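Bonds to track in `Fc1ccccc1[C:4]#[N+:2][S-:9].CC(C)(C)[C:1]#[CH:6]>>CC(C)(C)[c:1]1[c:4](-c2ccccc2F)[n:2][s:9][cH:6]1`, by label: C4-C1, S9-C6, C4-N2 and C1-C6. The step drawn here, read from left to right, is a 1,3-dipolar cycloaddition of a nitrile sulfide to an alkyne.

Start with the nitrile sulfide. Its reacting part is a chain of three atoms: C4 is triple-bonded to N2, and N2 is singly bonded to S9. As drawn, N2 carries a formal plus charge and S9 a formal minus charge. Neither N2 nor S9 bears anything else. C4 has one substituent, a six-membered benzene ring, and the ring carbon next to the point of attachment bears a fluorine atom. The remaining ring positions hold hydrogen.

The partner is a terminal alkyne. C1 and C6 share a triple bond, C1 bears the tert-butyl group, and C6 bears one hydrogen.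

The two ends of the chain, C4 and S9, are the atoms that take on new partners. C4-C1 forms, joining the aryl-bearing carbon of the nitrile sulfide to the tert-butyl-bearing carbon of the alkyne. S9-C6 forms, joining sulfur to the hydrogen-bearing carbon of the alkyne. That makes two new bonds, and none breaks. C4-N2, a triple bond in the nitrile sulfide, drops in order. C1-C6, a triple bond in the alkyne, drops in order as well. The nitrogen-sulfur bond is present on both sides as drawn.

The product has a new five-membered ring, an isothiazole, drawn with no formal charges. C4 now bears the fluorophenyl ring and C1 the tert-butyl group, on neighbouring ring positions, while C6 bears sulfur and its hydrogen.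

B3LYP-D3(BJ)/def2-SVP for energies, geometries and harmonic frequencies alike, ideal gases at 298.15 K and 1 atm each; in this class two molecules meet at the saddle point, and barriers count from the separated molecules. From electronic to Gibbs free energy a barrier adds three changes: zero-point energy, thermal enthalpy, and entropy times minus the temperature. 11.7 kcal/mol in electronic energy, 24.4 kcal/mol in free energy: a correction of +12.7 kcal/mol. The entropy term alone comes to +12.3 kcal/mol: at the saddle point two molecules move as one unit, and free motion has turned into vibration. 337 reactions counted for the class: a median correction of +12.0 kcal/mol, four in five between +10.6 kcal/mol and +13.8 kcal/mol; here it lies inside that range. What to try on a further reaction of the class: add 12.0 kcal/mol, allow a margin of 1.8 kcal/mol; at least four cases in five stayed inside that. This reaction's own sum, 23.7 kcal/mol, misses the computed 24.4 kcal/mol by 0.7 kcal/mol: inside the margin.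

How often such an estimate holds was counted on some computed cases of the class; for further cases it may hold less often.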